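`CO[C:7]1=[C:5]([Si](C)(C)C)[CH2:4][N:8]=[N:2][CH2:3]1>>CO[C:7]([C:5]([Si](C)(C)C)=[CH2:4])=[CH2:3].[N:8]#[N:2]`

`CO[C:7]1=[C:5](c2ccccn2)[CH2:4][N:8]=[N:2][CH2:3]1>>CO[C:7]([C:5](c1ccccn1)=[CH2:4])=[CH2:3].[N:8]#[N:2]`

The two reactions drawn here belong to one class: read from left to right, each is a retro-Diels-Alder loss of dinitrogen from a 3,6-dihydropyridazine to a diene.

The trimethylsilyl member and the 2-pyridyl member share one six-membered ring. Its atoms run C7, C5, C4, N8, N2, C3 and back to C7, with double bonds at C5-C7 and N2-N8, methylene carbons at C4 and C3, and a methoxy group on C7. In each member two bonds break, C4-N8 and C3-N2, and both are ring bonds to nitrogen. Neither reaction joins two atoms that were unbonded. C5-C7 drops to a single bond. C4-C5 rises to a double bond, and C7-C3 rises to a double bond. N2-N8 rises to a triple bond. The one group that is changed sits on C5: a trimethylsilyl group, bonded through silicon, in the trimethylsilyl member, and a 2-pyridyl group, bonded through the ring carbon next to the pyridine nitrogen, in the 2-pyridyl member. C5 keeps its bond to that group and is neither end of a breaking bond; it is bonded directly to C4, an end of the breaking bond C4-N8. The products are dinitrogen, from N2 and N8, and an open-chain diene in which C4 and C3 are methylene ends, with the methoxy group on C7 and the changed group on C5.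

No structure is optimised anew in the solvent model: the geometries are the gas-phase ones; electronic energy and the level B3LYP-D3(BJ)/def2-SVP apply to every barrier here; two barriers that lie 1.0 kcal/mol or less apart count as too close to call; for either member a barrier is the height above the reactant at its lowest located minimum.

In the gas phase the calculation gives 9.2 kcal/mol for the trimethylsilyl member and 10.5 kcal/mol for the 2-pyridyl member: the trimethylsilyl member has the lower barrier, by 1.3 kcal/mol.

The barriers in a conductor-like polarizable continuum model of toluene are 10.4 kcal/mol for the trimethylsilyl member and 11.9 kcal/mol for the 2-pyridyl member; the trimethylsilyl member's is the lower by 1.5 kcal/mol.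

With the change of medium the trimethylsilyl member's barrier moves by +1.2 kcal/mol and the 2-pyridyl member's by +1.4 kcal/mol; the gap, the 2-pyridyl member's barrier less the trimethylsilyl member's, goes from +1.3 kcal/mol to +1.5 kcal/mol: a move of 0.2 kcal/mol.

Among 315 counted pairs that 253 reactions of the class form, a gap moves by 0.2 kcal/mol in the median where a barrier moves by 1.1 kcal/mol (sizes alone), and by 0.4 kcal/mol or less in eight pairs of ten; where the gap is called in the gas phase, in 144 pairs, the order holds in the conductor-like model of toluene in 127, turns in none and is too close to call in 17; the class's count takes in this pair too.

If a further pair of this class is in question, the gap in the conductor-like model of toluene is usually found within 0.4 kcal/mol of the gap in the gas phase; a single barrier is another matter: its median move, 1.1 kcal/mol, is at least twice the gap's, 0.2 kcal/mol; the 0.4 kcal/mol comes from the spread of the gaps' moves and says nothing of the error of the continuum model.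

This pair's own move of the gap, 0.2 kcal/mol, lies within the 0.4 kcal/mol that covers eight cases of ten; the pair's order holds: the trimethylsilyl member has the lower barrier in the gas phase and in the conductor-like model of toluene.

How often such an estimate holds was counted on some computed cases of the class; for further cases it may hold less often.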